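In the labelled reaction `C[C:1]1=[CH:2][C:7](=O)[C@:8]1(C)CC#N>>C/[C:1]([CH:2]=[C:7]=O)=[C:8](/C)CC#N`, the left-hand side is a four-membered ring of C1, C2, C7 and C8. C1 carries a methyl group and is drawn double-bonded to C2, which carries one hydrogen. C7 is the carbonyl carbon of the ring, bonded to C2 on one side and to C8 on the other. C8 has no hydrogen: it is bonded to C1 and C7 in the ring, to a methyl group and to a cyanomethyl group, and it is drawn as a stereocentre. The cyano group lies outside the ring and is drawn the same on both sides. As drawn, from left to right, this step is an electrocyclic ring opening of a cyclobutenone to a vinylketene.

Comparing the two sides bond by bond gives the list of changes. C7-C8 breaks, which opens the ring. C7-C2 rises to a double bond, so C7 ends up with double bonds to C2 and to oxygen. C1-C8 rises to a double bond, and C2-C1 drops to a single bond. The chain on the right-hand side runs from C8 through C1 and C2 to C7. The methyl groups on C1 and C8, the hydrogen on C2 and the oxygen on C7 stay on their atoms. One bond thus breaks as drawn, and three bonds change their order. Several things remain open. How long is C7-C8 along the stretch of the path in which the bonds change? Where on that stretch does the transition state lie, and how high does it stand?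

Energies are given in electronic energy at B3LYP-D3(BJ)/def2-SVP in the gas phase, unless something else is named, and a barrier is counted from the minimum at the reactant end of the path. The charges are IAO charges and the bond orders are of Wiberg's kind, in the IAO basis.

The reading of the path starts with C7-C8, the bond between the carbonyl carbon and the carbon that bears the cyanomethyl group. 24% into the stretch of the path in which the bonds change, the electronic energy at B3LYP-D3(BJ)/def2-SVP in the gas phase stands at 19.0 kcal/mol above the minimum at the reactant end of the path; C7-C8 is 1.77 Å long (bond order 0.77). Attention stays on this bond along the climb. At what place on the stretch has its change reached the middle? C7-C8 is half changed at 51% of the stretch of the path in which the bonds change.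

Next comes the top of the climb, the transition state. Where does it stand on the stretch? The transition state lies at 57% of that stretch. Does that place it on the reactant side or on the product side of the bond changes? Judged by how far the bond changes have come, the transition state is late. How high does the energy stand there? The top of the path carries a barrier in electronic energy above the minimum at the reactant end of the path at B3LYP-D3(BJ)/def2-SVP in the gas phase that comes to 29.5 kcal/mol. Beside it stands a barrier in electronic energy above the minimum at the reactant end of the path at ωB97M-V/def2-TZVP//B3LYP-D3(BJ)/def2-SVP in the gas phase that comes to 32.8 kcal/mol.

Past the top, the view goes back to the distance between C7 and C8, the two atoms that have no bond between them on the right-hand side of the drawing. 99% into the stretch of the path in which the bonds change, the electronic energy at B3LYP-D3(BJ)/def2-SVP in the gas phase stands at 19.7 kcal/mol above the minimum at the reactant end of the path; C7-C8 is 2.56 Å long (bond order 0.09). The point at 99% of that stretch is not the path's end: its energy stands 16.4 kcal/mol above the minimum at the product end of the path. The calculation finds a 3.3 kcal/mol reaction energy in electronic energy between the minima at the two ends of the path at B3LYP-D3(BJ)/def2-SVP in the gas phase.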